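Given `CC[n:5]1[n:1][c:7](-c2ccco2)[o:4][c:8]1=O>>CC[N-:5][N+:1]#[C:7]c1ccco1.O=[C:8]=[O:4]`, what becomes of the bonds C7-O4 and N5-C8, and which molecules stand on each side?

As drawn, from left to right, this step is a loss of carbon dioxide from a 1,3,4-oxadiazol-2(3H)-one to a nitrile imine.

C7-O4 and N5-C8 break, and the right side shows no bond between atoms that were unbonded on the left. Both are single bonds of the five-membered ring of `CC[n:5]1[n:1][c:7](-c2ccco2)[o:4][c:8]1=O`, the one neutral molecule on the left, which has no formal charges as drawn. With these two bonds gone, the ring is cut at two places and yields two molecules. One fragment consists of C8, O4 and the carbonyl oxygen that C8 carries in the ring: this is carbon dioxide, `O=[C:8]=[O:4]`, in which C8-O4 rises to a double bond. The other fragment is the open chain `CC[N-:5][N+:1]#[C:7]c1ccco1`, with N5, N1 and C7 in a row. C7-N1, a double bond in the ring, rises to a triple bond in this chain. The chain has two formal charges as drawn, a negative one on N5 and a positive one on N1. N5 bears an ethyl group, and C7 bears a furan ring, joined through the ring carbon next to the furan oxygen.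

The class is one in which one molecule becomes two; the level is B3LYP-D3(BJ)/def2-SVP in the gas phase, for geometries and harmonic frequencies too; a reaction energy here is the product side's energy less the reactant side's, taken between the separate, relaxed molecules of the two sides; free energies are for ideal gases at 298.15 K, each species at 1 atm. This step has an electronic reaction energy of 45.8 kcal/mol; in free energy it stands at 29.8 kcal/mol: a correction of -16.0 kcal/mol. -13.2 kcal/mol is the entropy term by itself: splitting one molecule into two trades vibration for translation and rotation; the rest of the correction, -2.8 kcal/mol, is zero-point energy and thermal enthalpy. Class aside, over 8,144 computed steps in which one molecule becomes two, none larger than 24 non-hydrogen atoms, around a median of -15.1 kcal/mol, four in five of the corrections lie from -17.1 kcal/mol to -13.3 kcal/mol; without a class to go by, the estimate is the electronic reaction energy less 15.1 kcal/mol, give or take 2.0 kcal/mol. That margin comes from the steps counted, most of which lose a small molecule, and does not hold for every class: many steps that split a molecule take off about 18 kcal/mol. Set apart as this class, 111 counted steps show a median correction of -16.4 kcal/mol, with -16.9 kcal/mol to -15.7 kcal/mol for four in five; the step told here stands inside that range. With the class known, take 16.4 kcal/mol off a further step's electronic reaction energy to get the one in free energy, with a margin of 0.7 kcal/mol, that range's farthest reach from its median; neither margin says how accurate a reaction energy is at this level: each measures the spread of the correction. Here the rule by the count of molecules yields 30.7 kcal/mol and the calculation 29.8 kcal/mol: a gap of 0.9 kcal/mol, inside that rule's margin of 2.0 kcal/mol. By the class's median, 45.8 kcal/mol less 16.4 kcal/mol, the estimate for this step is 29.4 kcal/mol: a gap of 0.4 kcal/mol to the computed 29.8 kcal/mol, inside the class's margin of 0.7 kcal/mol; of the two the class's rule lands nearer.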